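The groups on the reacting atoms can be read directly from the reaction as drawn: `C[N-:2][N+:8]#[C:7]C(F)(F)F.CO[C:5](C)=[CH2:1]>>CO[C@@:5]1(C)[C:7](C(F)(F)F)=[N:8][N:2](C)[CH2:1]1`. In the three-atom chain of `C[N-:2][N+:8]#[C:7]C(F)(F)F`, N2 carries a methyl group and the formal negative charge, N8 carries the formal positive charge and no substituent, and C7, triple-bonded to N8, carries the trifluoromethyl group. In `[CH2:1]=[C:5](C)OC` the two ends of the carbon-carbon double bond differ: C1 is a methylene end with only hydrogens on it, and C5 carries a methoxy group and a methyl group. The chain ends in N2 and C7, the double bond ends in C1 and C5, so two pairings of these ends can be drawn. The product `CO[C@:5]1(C)[CH2:1][N:2](C)[N:8]=[C:7]1C(F)(F)F` has one of them: C7 is bonded to C5, and N2 is bonded to C1. Two bonds therefore form in this step, C7-C5 and N2-C1. C7-C5 links the carbon bearing the trifluoromethyl group to the carbon bearing the methoxy group, and N2-C1 links the methylated nitrogen to the methylene end. C5-C1 drops to a single bond, and the link between C7 and N8, triple as drawn in the reactant, is a double bond as drawn in the product. The product carries no formal charges, and C5 is now a stereocentre with four different neighbours: the methoxy oxygen, the methyl group, C1 and C7. The atoms C1, C5, C7, N8 and N2 make up the five-membered ring of the drawn product, with N2 and N8 adjacent. At the saddle point the reacting atoms form a ring of five atoms.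

No structure was relaxed in a solvent: each number there rests on single points at the gas-phase geometries and is set against the gas phase; energies are electronic, at B3LYP-D3(BJ)/def2-SVP, the barrier counted from the complex of the two partners; 0.5 kcal/mol or less counts as about the same. The calculation gives this step a barrier of 14.3 kcal/mol in the gas phase. With the conductor-like model, acetonitrile raises the barrier by 0.9 kcal/mol; toluene raises it by 0.5 kcal/mol: the second counts as about the same as in the gas phase. With SMD, acetonitrile raises the barrier by 1.3 kcal/mol; toluene raises it by 0.8 kcal/mol. For each solvent the two continuum models, the conductor-like one and SMD, give barriers within 0.5 kcal/mol of each other. The trifluoromethyl group stays on C7 and the methoxy group stays on C5 in every structure of the step. By charge is meant the IAO charge. The labelled atoms are N2, N8 and C7 of the three-atom chain and C1 and C5 of the double bond; at them C7-C5 and N2-C1 form, C5-C1 drops to a single bond, and the link between C7 and N8 is triple as drawn on one side and double as drawn on the other. The labelled atoms bear 0.23 e less charge, whatever its sign, at the transition state than at the reactant end of the path. Of every 100 steps computed alike whose labelled atoms bear over 0.10 e less charge, signs aside, at the transition state, acetonitrile in the conductor-like model lowers the barrier in 31, leaves it about the same in 36 and raises it in 33: this step is one of the 33 with the higher barrier; in SMD acetonitrile raises this step's barrier.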